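`C=C/[CH:6]=[N+:3](\C)[CH2-:7].CO[C:8]#[CH:1]>>C=C[C@H:6]1[N:3](C)[CH2:7][CH:1]=[C:8]1OC`

`C=C/[CH:6]=[N+:3](\C)[CH2-:7].COC[C:8]#[CH:1]>>C=C[C@H:6]1[N:3](C)[CH2:7][CH:1]=[C:8]1COC`

Taken from left to right as drawn, the one reaction is a 1,3-dipolar cycloaddition of an azomethine ylide to an alkyne and so is the other.

One change separates the two drawings: C8 carries a methoxy group in the methoxy member and a methoxymethyl group in the methoxymethyl member. Left-hand side, both members: the same azomethine ylide, with a positive charge on N3, a negative charge on C7 and a C6-N3 double bond, plus a terminal alkyne with the triple bond C8-C1, where C1 carries hydrogen. Right-hand side, both members: one neutral molecule, a five-membered ring of C6, N3, C7, C1 and C8. New on that side are the bonds C6-C8 and C7-C1. Nothing is broken outright: C6-N3 is a single bond on the right, C8-C1 a double bond, and the formal charges on N3 and C7 are gone. The changed group stands directly on C8 on both sides, so on an atom whose bonds change: on the left on the alkyne carbon, on the right on the ring carbon bonded to C6 and double-bonded to C1. In the methoxy member the oxygen is bonded to C8 itself; in the methoxymethyl member a methylene stands between C8 and that oxygen.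

The structures of reactants and products were optimised once, in the gas phase, and both media use them; two reaction energies within 1.0 kcal/mol of each other are too close to call; otherwise the more negative one is named as the lower; the level B3LYP-D3(BJ)/def2-SVP and electronic energy are common to the four reaction energies; one definition serves both members: right-hand side less left-hand side, taken between the separate, relaxed molecules of the two sides.

For the reaction energy in the gas phase the calculation returns -87.7 kcal/mol for the methoxy member and -80.2 kcal/mol for the methoxymethyl member: the methoxy member is lower in reaction energy by 7.5 kcal/mol.

The methoxy member's reaction energy in a conductor-like polarizable continuum model of acetonitrile amounts to -82.6 kcal/mol, the methoxymethyl member's to -75.1 kcal/mol; the difference comes to 7.5 kcal/mol, and the lower value belongs to the methoxy member.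

On paper, the methoxymethyl member's reaction forwards and the methoxy member's backwards add up to an exchange, whose energy is the methoxymethyl member's reaction energy less the methoxy member's.

On going from the gas phase to the conductor-like model of acetonitrile the reaction energy of the methoxy member shifts by +5.1 kcal/mol, the one of the methoxymethyl member by +5.1 kcal/mol: the difference stays at +7.5 kcal/mol, the same to the tenth.

From 374 reactions of this class 545 pairs were formed and counted: by size, reaction energies shift by 4.2 kcal/mol in the median and differences change by 0.8 kcal/mol; eight in ten differences change by no more than 1.5 kcal/mol; 468 pairs can be ranked in the gas phase, and in the conductor-like model of acetonitrile the ranking is unchanged in 444, reversed in none and lost, as too close, in 24; that count includes this pair.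

If the pair is a new one of this class, take the difference as it stands in the gas phase and use that value in the conductor-like model of acetonitrile: eight pairs out of ten stay within 1.5 kcal/mol; the lower member stays the lower in 444 of 468 pairs that can be ranked; one reaction energy alone shifts by 4.2 kcal/mol in the median, at least double the 0.8 kcal/mol of a difference; what is measured is the change of medium, not the error of the continuum model.

In this pair the difference is the same to the tenth at both settings, within the rule's 1.5 kcal/mol; and the methoxy member keeps the lower reaction energy from the gas phase to the conductor-like model of acetonitrile.

How often such an estimate holds was counted on some computed cases of the class; for further cases it may hold less often.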